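Question: how does the computed barrier of the cycloaddition of `C=CC[N+:8](=[CH2:3])[O-:7]` to `[CH2:1]=[CH:5]C(=O)OC` differ from one level of theory to another when the structures are kept as optimised at a single level?

At the saddle point the reacting atoms C3, N8, O7, C5 and C1 form a ring of five atoms, in the exo arrangement, with the ester carbonyl group s-cis to the C1-C5 double bond. The labelled reaction is `C=CC[N+:8](=[CH2:3])[O-:7].COC(=O)[CH:5]=[CH2:1]>>C=CC[N:8]1[CH2:3][CH2:1][C@@H:5](C(=O)OC)[O:7]1`. In `C=CC[N+:8](=[CH2:3])[O-:7]` the nitrogen N8 carries a formal positive charge, a double bond to the methylene carbon C3, a single bond to the negatively charged oxygen O7, and an allyl group that takes no part. In `COC(=O)[CH:5]=[CH2:1]` the alkene C1-C5 has the ester group on C5, and C1 is its methylene end. Two bonds form: C3-C1 is the new carbon-carbon bond, and O7-C5 is the new carbon-oxygen bond. As drawn, C3-N8 drops to a single bond, and C1-C5 drops to a single bond as well. The formal charges on N8 and O7 are gone in the product `C=CCN1CC[C@@H](C(=O)OC)O1`, a saturated five-membered heterocycle with the ester group on the carbon next to oxygen.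

The saddle point and the minima on both sides were optimised at B3LYP-D3(BJ)/def2-SVP in the gas phase; every other level is a single point on those structures. Three things are open. How high is the barrier at the level of the geometries? What does each of the other two levels do to it? What are the reaction energies at the three levels?

As a convention, energies are given in electronic energy at B3LYP-D3(BJ)/def2-SVP in the gas phase, unless something else is named, and a barrier is counted from the separated molecules.

The shifts come before the barriers. With the basis set changed and the functional name kept, going from B3LYP-D3(BJ)/def2-SVP to B3LYP/6-31G(d)//B3LYP-D3(BJ)/def2-SVP, in electronic energy in the gas phase, raises the barrier, counted from the separated molecules, by 6.8 kcal/mol (this shift includes the effect of dropping the dispersion correction). For the remaining level, going from B3LYP-D3(BJ)/def2-SVP to ωB97M-V/def2-TZVP//B3LYP-D3(BJ)/def2-SVP, in electronic energy in the gas phase, raises the barrier, counted from the separated molecules, by 5.9 kcal/mol.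

Now the barriers themselves, in the same order of levels. The optimisation level yields a barrier in electronic energy above the separated molecules at B3LYP-D3(BJ)/def2-SVP in the gas phase that comes to 1.0 kcal/mol. Next comes a barrier in electronic energy above the separated molecules at B3LYP/6-31G(d)//B3LYP-D3(BJ)/def2-SVP in the gas phase that comes to 7.7 kcal/mol. The third level has a barrier in electronic energy above the separated molecules at ωB97M-V/def2-TZVP//B3LYP-D3(BJ)/def2-SVP in the gas phase that comes to 6.9 kcal/mol.

The reaction energies answer the last question. For ring closure the calculation finds a reaction energy in electronic energy between the separate, relaxed molecules of the two sides at B3LYP-D3(BJ)/def2-SVP in the gas phase that comes to -30.6 kcal/mol. The second entry is a reaction energy in electronic energy between the separate, relaxed molecules of the two sides at B3LYP/6-31G(d)//B3LYP-D3(BJ)/def2-SVP in the gas phase that comes to -26.3 kcal/mol. The third is a reaction energy in electronic energy between the separate, relaxed molecules of the two sides at ωB97M-V/def2-TZVP//B3LYP-D3(BJ)/def2-SVP in the gas phase that comes to -33.7 kcal/mol.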